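`C1[C@@H](C)N([C@@H]2CN(CC2)c2cc[c:3]([NH:5][C:2](=[O:1])[CH:6]3C(C3(C)C)(C)C)cc2C)CC1`

The part that moves here is the C2-N5 bond, the link between the carbonyl carbon and the nitrogen that carries the aromatic ring, and your question was what it costs to turn it. Here is the molecule.

`C1[C@@H](C)N([C@@H]2CN(CC2)c2cc[c:3]([NH:5][C:2](=[O:1])[CH:6]3C(C3(C)C)(C)C)cc2C)CC1`

On one side of the axis, C2 holds O1 and reaches the cyclopropane ring with its methyl groups through C6. On the other side, N5 holds H5 and reaches the aromatic ring through C3. No bond forms or breaks: this is a rotation around the carbon-nitrogen bond in an N-aryl amide. Everything that follows comes from one calculation. A neural network potential named OrbMol v2 supplied energies and geometries.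

The forecaster had the drawing, the kind of step and a note on the starting form, and no number. It took C2-N5 as a partial double bond fed by the lone pair on N5, and it placed C3 eclipsing O1 in the clear minimum. It reasoned that twisting the axis would mainly cost lost resonance. It then judged that the aryl ring competing for that lone pair, the cyclopropyl ring donating into the carbonyl and the crowded acyl group relaxing at the saddle would each trim the price paid by a simple secondary alkyl amide. The para amino group, pushing electrons into the ring, was thought to hand a little back, while the methyl group added almost nothing. It pictured a saddle with N5 pyramidal and its lone pair roughly anti to O1, with H5 swinging past the perpendicular and the axis stretching toward a single bond.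

Now turn to the calculation and walk around the axis. OrbMol v2 imitates ωB97M-V with def2-TZVPD. Begin at the carbonyl oxygen and see which atom sits beside it. The side of O1 is held by C3 at the outset and by H5 at the finish. The torsions trace the swap step by step. The torsion angle O1-C2-N5-C3 goes from about 0° at the outset to -58° at the top and to about -175° at the finish. The torsion O1-C2-N5-H5 passes from about 175° through 69° at the top to about 5°. At the top C3 and H5 straddle the carbonyl plane and lean toward O1. A turn about C3-N5 comes with the motion.

Now read the bonds. C2-N5 moves from 1.37 Å through 1.46 Å at the top to 1.37 Å. On the axis at the transition state the forecaster said 1.44 Å, which is 0.02 Å too short. The angle sum at N5 is 360° at the outset, about 335° at the top and 360° at the finish. C2-C6 goes from 1.49 Å at the outset to 1.47 Å at the top and to 1.49 Å at the finish, and C2-O1 goes from 1.22 Å at the outset to 1.21 Å at the top and to 1.22 Å at the finish.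

With the shape in hand, come back to your question. Values are gas-phase electronic energy, counted from the starting minimum, where nothing else is named. The turn takes a climb of 14.8 kcal/mol in electronic energy to the saddle point, and it carries a barrier of 14.5 kcal/mol in free energy (298 K, one atmosphere, low modes treated after Grimme). The path was followed from one initial conformer. On the barrier in electronic energy the forecaster gave 16.0 kcal/mol, which is 1.2 kcal/mol too high. Compare the ends of the trip. The end lies at 0.5 kcal/mol in electronic energy against the start, which counts as level. In free energy at 298 K, end minus start is 0.7 kcal/mol. Only one of the two ways over the top was followed.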